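Look at what sits on the reacting atoms in `Cl/[CH:1]=[CH:8]/[CH:6]=[CH2:4].c1cncc(C[CH:9]=[O:3])c1>>Cl[C@H:1]1[CH:8]=[CH:6][CH2:4][O:3][C@H:9]1Cc1cccnc1`. What do you see at the four ends? C1 carries the chlorine, and C4 is a methylene end with no substituent. On the other partner, C9 is the aldehyde carbon, joined through a methylene group to a pyridine ring, and O3 is its oxygen. As drawn, from left to right, this step is a hetero-Diels-Alder reaction of a diene with a heterodienophile.

Which bonds change? Two new bonds are drawn, C1-C9 and C4-O3. Along the chain, C1-C8 drops to a single bond, C6-C4 drops to a single bond, and C8-C6 rises to a double bond. C9-O3 drops to a single bond as well. Count the ring in the product and you get six atoms: C1, C8, C6, C4, O3 and C9, with the chlorine still on C1 and the methylene-linked pyridine ring still on C9.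

At the saddle point the reacting atoms form a ring of six atoms, and the transition state is endo. That saddle point and the minima on both sides were optimised at B3LYP-D3(BJ)/def2-SVP in the gas phase. Every other level you meet today is a single point on those geometries. So two questions are open. What happens to the barrier when you leave the geometry's own level? And how high is the barrier at each level?

One convention first: unless something else is named, barriers are counted from the separated molecules and given in electronic energy, in the gas phase, at B3LYP-D3(BJ)/def2-SVP.

Take the shifts first. What does the first single point do? From B3LYP-D3(BJ)/def2-SVP to B3LYP/6-31G(d)//B3LYP-D3(BJ)/def2-SVP the barrier, counted from the separated molecules, rises by 12.7 kcal/mol; both barriers are in electronic energy in the gas phase. What of the dispersion term, taken on its own? At B3LYP-D3(BJ)/def2-SVP, in electronic energy, the D3(BJ) dispersion term lowers the barrier, counted from the separated molecules, by 12.8 kcal/mol. Next comes another name: from B3LYP-D3(BJ)/def2-SVP to PBE0-D3(BJ)/def2-TZVP//B3LYP-D3(BJ)/def2-SVP the barrier, counted from the separated molecules, rises by 2.9 kcal/mol; both barriers are in electronic energy in the gas phase. Two levels remain. For the first of the pair, from B3LYP-D3(BJ)/def2-SVP to ωB97M-V/def2-TZVP//B3LYP-D3(BJ)/def2-SVP the barrier, counted from the separated molecules, rises by 7.1 kcal/mol; both barriers are in electronic energy in the gas phase. Then the second of the pair: from B3LYP-D3(BJ)/def2-SVP to ωB97X-D/def2-TZVP//B3LYP-D3(BJ)/def2-SVP the barrier, counted from the separated molecules, rises by 9.0 kcal/mol; both barriers are in electronic energy in the gas phase.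

So what are the barriers themselves? Level after level on the same structures (the saddle point and the minima on both sides, from B3LYP-D3(BJ)/def2-SVP), the barrier in electronic energy above the separated molecules in the gas phase reads 16.0 kcal/mol at B3LYP-D3(BJ)/def2-SVP, 28.7 kcal/mol at B3LYP/6-31G(d), 28.8 kcal/mol at B3LYP/def2-SVP, 18.9 kcal/mol at PBE0-D3(BJ)/def2-TZVP, 23.1 kcal/mol at ωB97M-V/def2-TZVP and 25.0 kcal/mol at ωB97X-D/def2-TZVP.

And the two ends of the step, the separated reactants on one side and the product on the other? Here the calculation gives a -29.1 kcal/mol reaction energy between the separate, relaxed molecules of the two sides, in electronic energy at B3LYP-D3(BJ)/def2-SVP in the gas phase. Beside it stand a -20.1 kcal/mol reaction energy between the separate, relaxed molecules of the two sides, in electronic energy at B3LYP/6-31G(d)//B3LYP-D3(BJ)/def2-SVP in the gas phase and a -20.3 kcal/mol reaction energy between the separate, relaxed molecules of the two sides, in electronic energy at B3LYP/def2-SVP//B3LYP-D3(BJ)/def2-SVP in the gas phase. Then come a -31.1 kcal/mol reaction energy between the separate, relaxed molecules of the two sides, in electronic energy at PBE0-D3(BJ)/def2-TZVP//B3LYP-D3(BJ)/def2-SVP in the gas phase, a -29.4 kcal/mol reaction energy between the separate, relaxed molecules of the two sides, in electronic energy at ωB97M-V/def2-TZVP//B3LYP-D3(BJ)/def2-SVP in the gas phase and a -27.1 kcal/mol reaction energy between the separate, relaxed molecules of the two sides, in electronic energy at ωB97X-D/def2-TZVP//B3LYP-D3(BJ)/def2-SVP in the gas phase.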